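A: The bonds to name in `c1(cc(c(OC)[c:6]c1OC[CH:5]=[CH2:1])OC)[C@H]1C(=O)c2ccc(O)cc2OC1>>c12c(C([C@@H](CO2)c2c3[c:6](c(c(c2)OC)OC)[C@@H:5](CO3)[CH2:1])=O)ccc(c1)O` are C5-C6, which forms, and C1-C5, which turns into a single bond.

B: Does anything break?

A: No bond is drawn as breaking. C6 is the ring carbon without a hydrogen, the radical centre of the reactant. C5 is the inner carbon of the allyl group, and C1 is its terminal methylene.

B: What sits beside C6?

A: One ring neighbour bears a methoxy group, and the other bears the ether oxygen that holds the allyl group. The carbon next to that one carries the second ring system, a bicyclic ketone with a phenol hydroxyl group.

B: And in the product?

A: C5 is bonded to C6, a new ring includes the ether oxygen, and C1 is a methylene radical bonded to C5. The drawing shows an attack of an aryl radical on an allyl group that makes a five-membered ring.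

B: How far apart are C5 and C6 in the transition state, and how much has C1-C5 stretched there?

A: The computed structure shows a C5-C6 distance of 2.35 Å at the saddle point, beside C1-C5 measuring 1.34 Å at the transition state.

B: What does the carbon-carbon double bond look like on either side of that?

A: For that bond the computation finds a C1-C5 length of 1.32 Å at the start of the path and C1-C5 measuring 1.48 Å at the end of the path. The new bond shows a C5-C6 distance of 1.52 Å at the product end of the path.

B: How high is the climb?

A: For the energies, gas-phase electronic energy is meant, measured from the starting minimum. Structures and energies were taken from the neural network potential OrbMol v2. The climb comes out as a barrier of 2.3 kcal/mol. The path was followed from a single starting conformer.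

B: And the step as a whole?

A: The calculation returns a reaction energy of -35.1 kcal/mol, between the path's two minima. The potential approximates ωB97M-V with def2-TZVPD.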